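Which bonds have to be made and which broken here, going by the atom labels? Read them off this reaction: `Oc1ccc(/[C:5](=[CH:8]/[CH:6]=[CH2:7])[CH:2]=[CH2:4])cc1>>Oc1ccc([C:5]2=[CH:2][CH2:4][CH2:7][CH:6]=[CH:8]2)cc1`. As drawn, from left to right, this step is a 6 pi electrocyclic ring closure.

What do you have on the left? You have an open chain of six carbons, running C4, C2, C5, C8, C6, C7, with three double bonds along it: C2-C4, C8-C5 and C7-C6. Both chain ends, C4 and C7, are methylene ends. C2, C8 and C6 each carry one hydrogen. C5 carries none; it bears the one substituent on the chain, a benzene ring joined through the carbon opposite its hydroxyl group. Look at the stereo marks as drawn and you find C2 and C6 on the same side of the double bond C8-C5. The benzene ring and its hydroxyl group stand outside the list of bonds that change.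

So what has to happen? One bond forms: C7-C4, and it joins the two chain ends. No bond breaks outright. Everything else is a change of bond order. C2-C4 drops to a single bond, C8-C5 drops to a single bond, and C7-C6 drops to a single bond, while C5-C2 rises to a double bond and C6-C8 rises to a double bond.

And what is new on the right? You now have a ring of six carbons, closed by C7-C4. C4 and C7 are its two methylene carbons, and C5 bears the benzene ring as a ring member of the double bond C5-C2.

Counted from the reactant at its lowest located minimum: electronic energies, gas phase, geometries from B3LYP-D3(BJ)/def2-SVP throughout. The barrier of this step: 26.8 kcal/mol at B3LYP-D3(BJ)/def2-SVP; 29.3 kcal/mol at ωB97M-V/def2-TZVP; the move, +2.5 kcal/mol. Its class, 171 steps computed alike, has a median of +1.8 kcal/mol for that change, with eight of ten from +1.0 kcal/mol to +3.1 kcal/mol: this step lies inside that span. The barrier at B3LYP-D3(BJ)/def2-SVP with the class's median added came within 1.3 kcal/mol of the barrier at ωB97M-V/def2-TZVP in eight of ten or more of these steps: allow for as much on a next step of the class. Held against this step: the sum, 28.6 kcal/mol, lies 0.7 kcal/mol from the barrier at ωB97M-V/def2-TZVP, 29.3 kcal/mol: inside the allowance.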